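Notes on one step. The forecaster saw the structures, the bonds that change, the level and the medium; it saw no number from the calculation.

As drawn: `Oc1nc2c(n3ccnc13)[C@]1(CCC[N:6]1CCC)c1ccccc-21.[Br:9][CH2:3]c1ccc(F)cc1>>CCC[N@+:6]1([CH2:3]c2ccc(F)cc2)CCC[C@@]12c1ccccc1-c1nc(O)c3nccn3c12.[Br-:9]`.

What happens here is a halide displacement at carbon by a tertiary amine.

Reading the drawing: N6 sits in a five-membered ring, carries a propyl group and is bonded to the spiro carbon, which also belongs to the fused ring system with the hydroxyl group. C3 is the methylene carbon on the fluorinated ring, with Br9 on it. N6-C3 forms and C3-Br9 breaks. The two reactants are neutral; the products are an ammonium cation, with the positive charge on N6, and bromide.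

The forecaster pictured N6 attacking C3 from the back side. The forecaster reasoned that neutral partners making an ion pair would have nothing around them to stabilise the growing charge separation. It argued that the benzylic position and a good leaving group should bring the barrier below that of a simple alkyl bromide. It judged that the para fluorine would matter little. The forecaster thought that the substituents on N6 and the neighbouring spiro framework would hinder the approach to C3 and raise the barrier. It expected only slight relief from the polar fused heterocycle. For the transition state, it expected C3-Br9 to be clearly stretched. The forecaster also expected N6-C3 to stay clearly longer than the final bond in the product.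

The energies and coordinates were obtained with a neural network potential named OrbMol v2.

For everything below, gas-phase free energy (298 K and 1 atm, low modes after Grimme) is meant, counted from the complex of both partners, where nothing else is named. This step carries a barrier of 41.6 kcal/mol. The blind guess of 24.0 kcal/mol for the barrier was 17.6 kcal/mol too low. The path began from a single initial conformer.

Now the bonds at the saddle point. One definition for what comes next: charges and Wiberg bond orders come from GFN2-xTB. The saddle point has an N6-C3 bond order of 0.37 at the saddle, beside a C3-Br9 bond order of 0.44.

On the nitrogen side, the product has N6-C3 of length 1.52 Å at the path's product end, and the saddle point has N6-C3 at 1.98 Å at the saddle point. The guess of 2.10 Å for N6-C3 ended up 0.12 Å too long.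

On the bromide side, the reactant has C3-Br9 of length 1.96 Å in the path's first minimum, and the saddle point has C3-Br9 of length 2.63 Å in the transition structure. The guess of 2.50 Å for C3-Br9 turned out 0.13 Å too short. The potential was trained to match ωB97M-V with def2-TZVPD.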